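`CCC[C:9]1=[C:3](Cl)[CH2:2][C:4](=[O:6])[CH2:7]1`

The forecaster pictured a five-membered ring ketone. It pictured the carbonyl carbon C4 flanked by two saturated carbons, C2 and C7. As drawn, the step is `CCC[C:9]1=[C:3](Cl)[CH2:2][C:4](=[O:6])[CH2:7]1>>CCC[C:9]([C:3](Cl)=[CH2:2])=[CH2:7].[C-:4]#[O+:6]`. The step drawn here, read from left to right, is a cheletropic loss of carbon monoxide from a cyclic ketone to a diene. The ring double bond joins C3 and C9, with chlorine on C3 and the propyl chain on C9. C2 is attached to C3, and C7 is attached to C9. C2-C4 and C7-C4 break in the same step, and no bond forms. C2-C3 and C9-C7 rise to double bonds, C3-C9 drops to a single bond, C4-O6 rises to a triple bond, and C4 leaves with O6 as carbon monoxide.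

The forecaster reasoned that a transition state with no incipient bonding would have to pay for the two stretched carbon-carbon bonds. It expected developing conjugation and the strong bond of the released carbon monoxide to offset that cost in part. The forecaster argued that the carbonyl carbon would be reluctant to surrender its two substituents. It concluded that this reluctance would govern the height of the barrier.

The forecaster judged that the substituents would make the two breaking bonds inequivalent. It reasoned, mistakenly, that chlorine on C3 could delocalise the emerging electron density better than an alkyl chain on C9, though breaking C2-C4 leaves chlorine on the middle carbon of an allyl unit, where its pull on that density is only inductive. It therefore expected C2-C4 to be the more advanced and longer bond, and it expected C7-C4 to lag. The forecaster reasoned that both bonds would need to stretch before the diene and carbon monoxide could separate. It expected the transition state to sit roughly midway, with both bonds elongated and neither severed.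

For what follows, energies are given in free energy (low modes after Grimme, 1 atm) at ωB97M-V/def2-TZVP//B3LYP-D3(BJ)/def2-SVP in the gas phase, unless something else is named, and a barrier is counted from the minimum at the reactant end of the path. The height of the climb comes first. The calculation gives a barrier in free energy (low modes after Grimme, 1 atm) above the minimum at the reactant end of the path at ωB97M-V/def2-TZVP//B3LYP-D3(BJ)/def2-SVP in the gas phase that comes to 55.4 kcal/mol. The blind forecast of 50.0 kcal/mol for the barrier in free energy (low modes after Grimme, 1 atm) above the minimum at the reactant end of the path at ωB97M-V/def2-TZVP//B3LYP-D3(BJ)/def2-SVP in the gas phase came out 5.4 kcal/mol too low. The step also carries a reaction energy in free energy (low modes after Grimme, 1 atm) between the minima at the two ends of the path at ωB97M-V/def2-TZVP//B3LYP-D3(BJ)/def2-SVP in the gas phase that comes to 19.9 kcal/mol. The path has a single stage.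

The next question concerns the two bonds to the carbonyl carbon. The ring has C2-C4 measuring 1.54 Å at the reactant end of the path and C7-C4 measuring 1.53 Å. The calculation then has C2-C4 measuring 2.12 Å at the transition state; the forecast of 2.35 Å for C2-C4 came out 0.23 Å too long. The partner bond appears with C7-C4 measuring 2.12 Å. The forecast of 2.05 Å for C7-C4 came out 0.07 Å too short, which counts as a hit. Along the path C7-C4 and C2-C4 change together.

Bonding offers a second measure of progress, and by bond order is meant the Wiberg bond order in the IAO basis, by charge the IAO charge, at B3LYP-D3(BJ)/def2-SVP. The two bonds to the carbonyl carbon carry a bond order of 0.41 for C2-C4 at the transition state and a bond order of 0.41 for C7-C4. The carbon framework shows a bond order of 1.40 for C2-C3, a bond order of 1.40 for C9-C7 and a bond order of 1.36 for C3-C9. The departing unit has a bond order of 2.26 for C4-O6. The charge record begins with C4 with a charge of 0.40 e at the reactant end of the path, paired with C4 with a charge of 0.21 e at the transition state. The methylene ends appear as C2 with a charge of -0.31 e at the reactant end of the path, paired with C2 with a charge of -0.28 e at the transition state, and as C7 with a charge of -0.30 e at the reactant end of the path, paired with C7 with a charge of -0.27 e at the transition state.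

C2-C4 stands at 57% of its change in bond order, and C7-C4 stands at 58% of its change in bond order. C7-C4 and C2-C4 are about equally far along at the transition state. The two breaking bonds have made 58% of their change in bond order on average at the transition state. As to position along the path, the blind forecast that the transition state would be central holds: this is a central transition state.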